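`N[CH:6]([NH2:7])[CH:5](O)[CH:9]=[CH2:8]`

Making C8-H7 and breaking N7-H7 and C5-C6 is what `N[CH:6]([NH2:7])[CH:5](O)[CH:9]=[CH2:8]>>O/[CH:5]=[CH:9]\[CH3:8].[H]/[N:7]=[CH:6]/N` asks for: how high is the barrier of this step, and what does it say for a next step of its class? The steps of one class all share one pattern of changing bonds between the same elements; in this step a carbon-hydrogen bond forms, a carbon-carbon bond breaks, a hydrogen-nitrogen bond breaks, a carbon-carbon single bond becomes a double bond, a carbon-nitrogen single bond becomes a double bond and a carbon-carbon double bond becomes a single bond; the members are steps that start from one molecule, taken from two public data sets and computed anew. The sorting looks at the changing bonds and at which of them share an atom, at nothing beyond in the molecule; the members hold up to 10 non-hydrogen atoms.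

The reactant `[CH2:8]=[CH:9][CH:5](O)[CH:6](N)[NH2:7]` is an open chain of four carbons: C8, C9, C5 and C6. C8 is the methylene end of the C9-C8 double bond, and C9 bears one hydrogen and is joined to C5. C5 bears a hydroxyl group and one hydrogen and is joined to C6. C6 bears one hydrogen and two amino groups, and N7 is the nitrogen of one of them, with H7 as one of its two hydrogens. At the saddle point the reacting atoms H7, N7, C6, C5, C9 and C8 form a ring of six atoms. C5-C6 breaks, and H7 passes from N7 to C8. The step starts from one molecule and ends in two. The part holding C5 is the enol `[CH3:8]/[CH:9]=[CH:5]\O`: C5-C9 rises to a double bond, C9-C8 drops to a single bond, and C8 is now a methyl carbon. The part holding C6 is formamidine `[H]/[N:7]=[CH:6]/N`: C6-N7 rises to a double bond, and N7 now bears one hydrogen.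

Barriers from the minimum at the reactant end of the path, in electronic energy, in the gas phase, on geometries optimised at B3LYP-D3(BJ)/def2-SVP. Between B3LYP/def2-SVP and B3LYP-D3(BJ)/def2-SVP this step's barrier moves by -1.2 kcal/mol: from 39.1 kcal/mol to 37.9 kcal/mol. Of its class 62 steps are computed alike: for them that move has a median of -0.8 kcal/mol, and eight of ten lie between -1.5 kcal/mol and -0.2 kcal/mol: this step lies inside that span. The barrier at B3LYP-D3(BJ)/def2-SVP of a next step computed alike is estimated by its barrier at B3LYP/def2-SVP with the class's median added, give or take 0.7 kcal/mol: in the class itself that held for eight of ten or more of the steps. With nothing added this step's barriers at B3LYP/def2-SVP and at B3LYP-D3(BJ)/def2-SVP lie 1.2 kcal/mol apart; the sum with the median, 38.3 kcal/mol, is 0.4 kcal/mol off, within the allowance. The 62 steps counted include this step. This step's barrier is better taken from ωB97M-V/def2-TZVP, which on the same geometries gives 50.1 kcal/mol.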